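One bond has to form and two have to break in `C=C[N:4]([NH2:7])[C:1](C)(C)[NH2:3]>>[H]/[N:7]=[N+:4](\C=C)[C-:1](C)C.[NH3:3]`: N3-H7 forms, while C1-N3 and N7-H7 break. In the reactant, C1 carries two methyl groups, N3 and N4, and N4 carries the vinyl group and N7. H7 starts on N7 and ends on N3, the nitrogen that parts from C1, so the amino group of C1 leaves as ammonia. The second hydrogen on N7 stays there. Neither methyl group and neither carbon of the vinyl group takes part in a bond change as drawn. The remaining fragment keeps C1 bonded to N4 and is drawn with a formal positive charge on N4 and a formal negative charge on C1.

How high does the saddle point of this step stand above the reactant end of the path? What energy separates the two ends? And how far do these numbers differ from level to level? The geometries of the saddle point and of the minima on both sides come from an optimisation at B3LYP-D3(BJ)/def2-SVP in gas phase. Every other level in this paragraph is a single point on those geometries, which places three further levels beside the geometry's own.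

Unless something else is named, an energy here is an electronic energy at B3LYP-D3(BJ)/def2-SVP in the gas phase, and a barrier is counted from the minimum at the reactant end of the path. For the climb to the saddle point, the calculation finds a barrier of 49.2 kcal/mol in electronic energy above the minimum at the reactant end of the path at B3LYP-D3(BJ)/def2-SVP in the gas phase. For the step as a whole, it gives a reaction energy in electronic energy between the minima at the two ends of the path at B3LYP-D3(BJ)/def2-SVP in the gas phase that comes to 28.6 kcal/mol.

The first single point keeps the basis set of the geometry's own level. The climb here has a barrier of 49.5 kcal/mol in electronic energy above the minimum at the reactant end of the path at B3LYP/def2-SVP//B3LYP-D3(BJ)/def2-SVP in the gas phase. The step as a whole has a reaction energy in electronic energy between the minima at the two ends of the path at B3LYP/def2-SVP//B3LYP-D3(BJ)/def2-SVP in the gas phase that comes to 27.5 kcal/mol. In electronic energy in the gas phase, the change from B3LYP-D3(BJ)/def2-SVP to B3LYP/def2-SVP//B3LYP-D3(BJ)/def2-SVP moves the barrier, counted from the minimum at the reactant end of the path, by 0.2 kcal/mol, which counts as about the same.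

The two remaining single points each change both the functional and the basis set. The first of these two assigns the climb a barrier of 53.6 kcal/mol in electronic energy above the minimum at the reactant end of the path at M06-2X/def2-TZVP//B3LYP-D3(BJ)/def2-SVP in the gas phase. The step as a whole receives a reaction energy in electronic energy between the minima at the two ends of the path at M06-2X/def2-TZVP//B3LYP-D3(BJ)/def2-SVP in the gas phase that comes to 31.3 kcal/mol. In electronic energy in the gas phase, the change from B3LYP-D3(BJ)/def2-SVP to M06-2X/def2-TZVP//B3LYP-D3(BJ)/def2-SVP raises the barrier, counted from the minimum at the reactant end of the path, by 4.4 kcal/mol.

The second of the two assigns the climb a barrier of 53.6 kcal/mol in electronic energy above the minimum at the reactant end of the path at ωB97M-V/def2-TZVP//B3LYP-D3(BJ)/def2-SVP in the gas phase. For the step as a whole, the computed value is a reaction energy in electronic energy between the minima at the two ends of the path at ωB97M-V/def2-TZVP//B3LYP-D3(BJ)/def2-SVP in the gas phase that comes to 31.8 kcal/mol. In electronic energy in the gas phase, the change from B3LYP-D3(BJ)/def2-SVP to ωB97M-V/def2-TZVP//B3LYP-D3(BJ)/def2-SVP raises the barrier, counted from the minimum at the reactant end of the path, by 4.3 kcal/mol.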